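The forecaster thought first of an acyl group that changes its seat within one molecule. Let us put the reactant on the board, `C[C:9](=O)[N:6](C)[C:5](C)=[C:7](C)C`, and beside it the product, `C[C:9](=O)[C:7](C)(C)/[C:5](C)=[N:6]\C`. We read the drawings. In the reactant the acetyl carbon C9 is bonded to N6, N6 is bonded to C5, and C5 is double-bonded to C7, which carries two methyl groups. In the product C9 is bonded to C7. So C9-C7 forms and N6-C9 breaks. Between the two drawings N6-C5 rises to a double bond and C5-C7 drops to a single bond. The reacting atoms N6, C5, C7 and C9 make up a ring of four atoms at the transition state.

Now the reasoning from the structures alone. The forecaster pictured the acyl carbon partly bonded to both N6 and C7 in that small ring, and it reasoned that such a shift should be costly. It argued that the stabilisation of the amide would be given up before the new carbon-carbon bond could repay it. The forecaster judged that the two methyl groups on C7 and the methyl on C5 would add to the cost, since the new bond would be made at a carbon that becomes quaternary. Against this, it thought that a nucleophilic C7 and an electrophilic C9 should give the ring some polar character, which would ease the shift. On the two sides, the forecaster reasoned that amide plus alkene against ketone plus imine should be roughly balanced, so the transition state was expected to be central. For the geometry it expected a clearly stretched bond from nitrogen to the acyl carbon, and it expected the new carbon-carbon contact to be the longer of the two.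

We turn to the calculation, geometry first. The saddle point shows 2.15 Å for C9-C7 and 1.55 Å for N6-C9 at the transition state. For what follows we note that bond orders are Wiberg bond orders in the IAO basis and charges are IAO charges, at B3LYP-D3(BJ)/def2-SVP on the data set's geometries. On how far each bond has come: C9-C7 has made 38% of its change in bond order at the transition state, and N6-C9 has made 23% of its change in bond order. Across the pair, the two forming and breaking bonds have made 31% of their change in bond order on average. The other two ring bonds show an N6-C5 bond order of 1.49 and a C5-C7 bond order of 1.20.

Now we need energies, and a convention for them: what follows is electronic energy at B3LYP-D3/TZVP in the gas phase wherever nothing else is named, with each barrier counted from the reactant as the data set optimised it on its own. The RGD1 data set gives the energies, at B3LYP-D3/TZVP; ours, on the set's geometries, are the bond orders and charges, at B3LYP-D3(BJ)/def2-SVP; the set assigned the saddle point to this reaction with a trained classifier, and it reports no path followed from it at a DFT level. For the acyl shift the calculation gives a 57.5 kcal/mol barrier in electronic energy at B3LYP-D3/TZVP in the gas phase (above the reactant as the data set optimised it on its own). Between the two sides it gives a 9.4 kcal/mol reaction energy in electronic energy at B3LYP-D3/TZVP in the gas phase (between the molecules of the two sides, each as the data set optimised it on its own). At this level the calculation makes the shift more uphill than the rough balance that the forecaster expected. For the back reaction it gives a reverse barrier in electronic energy at B3LYP-D3/TZVP in the gas phase (above the product as the data set optimised it on its own) that comes to 48.0 kcal/mol.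

We go through the items one at a time. On the height of the barrier: the blind forecast of 38.0 kcal/mol for the barrier in electronic energy at B3LYP-D3/TZVP in the gas phase (above the reactant as the data set optimised it on its own) came out 19.5 kcal/mol too low. On the forming bond: the blind forecast of 2.10 Å for C9-C7 at the transition state came out 0.05 Å too short, which counts as a hit. On the breaking bond: the forecast of 1.90 Å for N6-C9 came out 0.35 Å too long. On the position of the saddle point: the blind forecast that the transition state would be central does not hold: this is an early transition state.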